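In `C/[CH:3]=[CH:9]/[CH:1]=[CH:5]/Cl.FC(F)[CH:8]=[O:2]>>C[C@@H:3]1[CH:9]=[CH:1][C@H:5](Cl)[C@@H:8](C(F)F)[O:2]1` two new bonds have to be made, C5-C8 and C3-O2, and the ring they close holds six atoms. Along the way C8-O2 drops to a single bond, C5-C1 and C9-C3 drop to single bonds, and C1-C9 rises to a double bond. C3 and C5 are the two ends of the diene, and C8 and O2 are the two atoms of the partner's carbon-oxygen double bond. Chlorine stays on C5 and the methyl group stays on C3, so both new bonds reach substituted diene ends.

The diene `C/[CH:3]=[CH:9]/[CH:1]=[CH:5]/Cl` is the same in both reactions. What changes is its partner, `[O:2]=[CH:8]C(F)F` in the difluoromethyl member and `[O:2]=[CH:8]c1cccc(C(F)(F)F)c1` in the 3-(trifluoromethyl)phenyl member. The varied group sits on C8, itself a reacting atom, and C8 is bonded to O2, the atom that gains the other new bond. How high is the barrier with each group? What happens to C5-C8, formed at the substituted atom, and what to C3-O2, one atom further off? How evenly do the two bonds form, and where does the step end?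

Throughout, energies are given in electronic energy at ωB97M-V/def2-TZVP//B3LYP-D3(BJ)/def2-SVP in the gas phase and a barrier is counted from the separated molecules, unless something else is named. In the calculation, going from the difluoromethyl member to the 3-(trifluoromethyl)phenyl member raises the barrier in electronic energy above the separated molecules at ωB97M-V/def2-TZVP//B3LYP-D3(BJ)/def2-SVP in the gas phase by 3.7 kcal/mol, from 19.4 kcal/mol to 23.1 kcal/mol.

Now the two transition states, taken bond by bond. The group stands on C8. The bond to look at next is the one formed at that atom. In the optimised structures, C5-C8 at the transition state of the difluoromethyl member, 2.09 Å, is shorter than that bond at the transition state of the 3-(trifluoromethyl)phenyl member, 2.14 Å. At the other new bond, C3-O2 at the transition state of the 3-(trifluoromethyl)phenyl member, 1.92 Å, is shorter than that bond at the transition state of the difluoromethyl member, 2.05 Å.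

Distances are one measure and bond orders another: by bond order is meant the Wiberg bond order in the IAO basis, at B3LYP-D3(BJ)/def2-SVP. On that scale, the two forming bonds have made 39% of their change in bond order on average at the transition state of the difluoromethyl member, while the two forming bonds have made 44% of their change in bond order on average at the transition state of the 3-(trifluoromethyl)phenyl member. Each member also has its own place on the path: the transition state of the difluoromethyl member is early, and the transition state of the 3-(trifluoromethyl)phenyl member is central. Setting the two bonds of one structure against each other, C3-O2 and C5-C8 are about equally far along at the transition state of the 3-(trifluoromethyl)phenyl member. On the evenness of bond formation, the synchronicity at the transition state of the 3-(trifluoromethyl)phenyl member, 0.99, is larger than that at the transition state of the difluoromethyl member, 0.87.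

The step ends with the product ring closed, and the reaction energy in electronic energy between the separate, relaxed molecules of the two sides at ωB97M-V/def2-TZVP//B3LYP-D3(BJ)/def2-SVP in the gas phase for the difluoromethyl member, -32.3 kcal/mol, is lower than that for the 3-(trifluoromethyl)phenyl member, -25.5 kcal/mol. Beside the barriers already given stands a second pair: the barrier in electronic energy above the separated molecules at B3LYP-D3(BJ)/def2-SVP in the gas phase for the 3-(trifluoromethyl)phenyl member, 17.4 kcal/mol, is higher than that for the difluoromethyl member, 12.2 kcal/mol.

Which way does the C3-O2 distance at the transition state go with the barrier? In this pair the lower barrier in electronic energy above the separated molecules at ωB97M-V/def2-TZVP//B3LYP-D3(BJ)/def2-SVP in the gas phase goes with the longer C3-O2 distance at the transition state.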